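`C/[N:8]=[N+:6](\C)[N-:3]C(=O)C(F)(F)F.C1CC1[CH:2]=[CH2:7]>>C[N:8]1[N:6](C)[N:3](C(=O)C(F)(F)F)[C@@H:2](C2CC2)[CH2:7]1`

`C/[N:8]=[N+:6](\C)[N-:3]C(=O)C(F)(F)F.CC(=O)O[CH:2]=[CH2:7]>>CC(=O)O[C@H:2]1[N:3](C(=O)C(F)(F)F)[N:6](C)[N:8](C)[CH2:7]1`

Taken from left to right as drawn, each of the two reactions is a 1,3-dipolar cycloaddition of an azimine to an alkene.

The single change between the two structures is the group on C2: a cyclopropyl group in the cyclopropyl member, an acetoxy group in the acetoxy member. On the left-hand side of each reaction stand two separate molecules. One is the same in both members, an open chain of three nitrogens, N8, N6 and N3. N8 carries a methyl group and is double-bonded to N6; N6 carries a methyl group and a formal positive charge; N3 carries a trifluoroacetyl group and a formal negative charge. The other molecule is the alkene, with its double bond C7-C2: C7 is a methylene end, and C2 carries the group that differs. On the right-hand side stands one molecule, with a saturated ring of five atoms: N8, N6, N3, C2 and C7. Two bonds are new there: N8-C7 forms and N3-C2 forms. Two double bonds are gone: N8-N6 drops to a single bond, and C7-C2 drops to a single bond. The formal charges on N6 and N3 are gone as well. The group that differs sits directly on C2, one of the atoms whose bonds change, on both sides of both reactions. The cyclopropyl member has it joined to C2 through a ring carbon, the acetoxy member through an oxygen.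

The four numbers rest on the structures optimised in the gas phase; right-hand side less left-hand side, taken between the separate, relaxed molecules of the two sides: that is either member's reaction energy; only the medium changes; the reaction energies stay electronic and at B3LYP-D3(BJ)/def2-SVP; lower means more negative or less positive, and a lower member is named only where the two differ by more than 1.0 kcal/mol.

In the gas phase, -47.2 kcal/mol is computed as the reaction energy of the cyclopropyl member, -50.0 kcal/mol as that of the acetoxy member; the difference comes to 2.8 kcal/mol, and the lower value belongs to the acetoxy member.

The reaction energies in a conductor-like polarizable continuum model of acetonitrile are -40.5 kcal/mol (the cyclopropyl member) and -42.4 kcal/mol (the acetoxy member), so that the acetoxy member lies 1.9 kcal/mol lower.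

The acetoxy member's reaction energy less the cyclopropyl member's equals the energy of an exchange on paper, in which the acetoxy member's reaction runs forwards and the cyclopropyl member's backwards.

Putting the conductor-like model of acetonitrile in place of the gas phase shifts the cyclopropyl member's reaction energy by +6.7 kcal/mol and the acetoxy member's by +7.6 kcal/mol; that takes the difference from -2.8 kcal/mol to -1.9 kcal/mol: a change of 0.9 kcal/mol.

For 300 counted pairs from 222 reactions of the class, one reaction energy shifts by 6.1 kcal/mol and a pair's difference by 1.0 kcal/mol (median sizes); in eight pairs out of ten the difference changes by 1.8 kcal/mol at most; for the 235 pairs that can be ranked in the gas phase, the ranking in the conductor-like model of acetonitrile is the same in 204, reversed in 1 and too close to call in 30; this pair was itself counted for the class.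

On a further pair from this class, take the difference in the conductor-like model of acetonitrile to be its value in the gas phase: within 1.8 kcal/mol of that value eight times out of ten; of the 235 ranked pairs the ranking survives in 204; single reaction energies are shifted at least twice as much, 6.1 kcal/mol against 1.0 kcal/mol in the median; what is measured is the change of medium, not the error of the continuum model.

In this pair the difference changes by 0.9 kcal/mol, within the rule's 1.8 kcal/mol; and the acetoxy member keeps the lower reaction energy from the gas phase to the conductor-like model of acetonitrile.

How often such an estimate holds was counted on some computed cases of the class; for further cases it may hold less often.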